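`C[BH-:1](C)[N+:8](C1OCCO1)=[C:4](C)C`

Two methyl groups sit on boron B1, and another two on carbon C4, in the reaction as drawn: `C[BH-:1](C)[N+:8](C1OCCO1)=[C:4](C)C>>C[B:1](C)[N:8](C1OCCO1)[CH:4](C)C`. Beside its methyl groups, B1 carries one hydrogen, H1, and a bond to nitrogen N8. N8 is tied to C4 by a double bond, and its third group is a ring attached through a carbon. That ring has five atoms, three carbons and two oxygens, and the point of attachment is the carbon lying between the two oxygens. The starting material is one molecule, with boron and nitrogen joined directly, the boron holding a formal negative charge and the nitrogen a formal positive one. The step moves H1 within this one molecule, from boron to carbon: H1-C4 forms, B1-H1 breaks, and C4-N8 drops to a single bond in the same step. The product carries no formal charges: C4 now bears the former H1, and B1 is left with three groups and no hydrogen.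

This reaction's class has a card (the numbers of one class's reactions, counted together), which rests on 57 reactions of our own computing; each is, as drawn, a hydride shift from boron to carbon in the Lewis adduct of a borane and an imine; they all start from the adduct of borane, dimethylborane, or another borane with a hydrogen on boron, and the N-methylimine of cyclobutanone, an imine of formaldehyde, an imine of acetone, or an N-methyl ketimine with two identical carbon groups on the imine carbon, and have their barrier counted from that adduct, not from the free reactants. At ωB97M-V/def2-TZVP//B3LYP-D3(BJ)/def2-SVP in the gas phase, all energies are electronic; a barrier counts from the minimum at the reactant end of the path. The barriers on the card centre on a median of 25.1 kcal/mol and, for eight of ten, stay between 20.9 kcal/mol and 28.8 kcal/mol. Tried on its own members, each left out in turn, the median of the others misses the calculated barrier by 2.6 kcal/mol on the mean; 49% of these estimates lie within two kcal/mol. This reaction's own estimate, made without it, is 25.1 kcal/mol. Computed, this reaction's barrier comes to 16.3 kcal/mol. This reaction's barrier falls under the lower end of the span of eight of ten of the card's barriers. The estimate came out 8.8 kcal/mol too high, a miss larger than the card's mean error of 2.6 kcal/mol. At the saddle point, for H1-C4 the card's middle eight tenths run from 1.88 Å to 1.99 Å, the card's estimate is 1.92 Å, the calculated length 1.95 Å; for B1-H1 the card's middle eight tenths run from 1.25 Å to 1.27 Å, the card's estimate is 1.26 Å, the calculated length 1.27 Å.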